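A: Two structures stand on the page: `C=[CH:9][C:5](=O)[C:2]#[C:6]C>>C=[CH:9][C:6](C)=[C:2]=[C:5]=O`. The forecaster thought at once of a thermal shift of a vinyl group along a carbon chain.

B: Read the drawing for me before we go further. What is attached to what?

A: On the left, the vinyl carbon C9 sits on the carbonyl carbon C5, and C5 is joined to C2. A triple bond links C2 to C6, and C6 carries a methyl group. On the right, C9 sits on C6, and C6, C2, C5 and the oxygen form one cumulated chain.

B: So which bonds have to change?

A: C5-C9 breaks and C9-C6 forms. C5-C2 rises to a double bond, and C2-C6 drops to a double bond. The ketone has become a ketene. The reacting atoms C9, C5, C2 and C6 make a ring of four atoms at the transition state.

B: What did the forecaster make of the cost of such a move?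

A: The forecaster reasoned that a shift of this kind would have no easy orbital pathway. It argued that the migrating carbon would have to keep partial bonds to both termini at once. The forecaster expected some help from the vinyl group, and it thought the oxygen would help as the ketene took shape. The forecaster concluded that the barrier would still lie in the range it assigned to concerted carbon shifts.

B: And the geometry at the top?

A: The forecaster expected both partial bonds to be long in a bridging ring of four atoms. It guessed that C9-C6 would be slightly longer than C5-C9. The forecaster concluded that the transition state would be central.

B: Then let us turn to the calculation. What is the convention for its energies?

A: What follows is electronic energy at ωB97M-V/def2-TZVP on geometries from B3LYP-D3(BJ)/def2-SVP in the gas phase wherever nothing else is named, with each barrier counted from the minimum at the reactant end of the path.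

B: How high is the climb for this shift?

A: The calculation gives a barrier of 87.3 kcal/mol in electronic energy above the minimum at the reactant end of the path at ωB97M-V/def2-TZVP//B3LYP-D3(BJ)/def2-SVP in the gas phase. The blind forecast of 53.0 kcal/mol for the barrier in electronic energy above the minimum at the reactant end of the path at ωB97M-V/def2-TZVP//B3LYP-D3(BJ)/def2-SVP in the gas phase came out 34.3 kcal/mol too low.

B: Is there a stop along the way?

A: The path runs in one stage.

B: Then take the bond that breaks. Where does it stand?

A: The optimised structures have a C5-C9 distance of 1.49 Å at the reactant end of the path and a C5-C9 distance of 1.76 Å at the transition state. The forecast of 2.05 Å for C5-C9 came out 0.29 Å too long.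

B: And the bond that forms?

A: The path passes through a C9-C6 distance of 1.86 Å and ends with a C9-C6 distance of 1.47 Å at the product end of the path. The blind forecast of 2.15 Å for C9-C6 at the transition state came out 0.29 Å too long. Side by side, C5-C9 at the transition state, 1.76 Å, is shorter than C9-C6, 1.86 Å.

B: Distances are one measure. What about the bonding and the atoms themselves?

A: The charges are IAO charges and the bond orders are of Wiberg's kind, in the IAO basis, at B3LYP-D3(BJ)/def2-SVP. Around the ring of four atoms, the two bonds to the moving carbon show a bond order of 0.59 for C5-C9 at the transition state and a bond order of 0.48 for C9-C6. The chain between the termini shows a bond order of 1.11 for C5-C2 and a bond order of 1.86 for C2-C6.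

B: Give me the charges on the three carbons at the ends of those bonds, each beside its starting value.

A: The moving carbon runs from C9 with a charge of -0.17 e at the reactant end of the path to C9 with a charge of -0.25 e at the transition state. Its old partner runs from C5 with a charge of 0.35 e at the reactant end of the path to C5 with a charge of 0.44 e at the transition state. Its new partner runs from C6 with a charge of 0.01 e at the reactant end of the path to C6 with a charge of 0.13 e at the transition state.

B: How far along the way to the product do those bond orders put the two main bonds?

A: C5-C9 has covered 44% of the way to its product bond order, and C9-C6 has covered 43% of the way to its product bond order. C5-C9 and C9-C6 are about equally far along at the transition state. The two forming and breaking bonds have made 43% of their change in bond order on average at the transition state.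

B: And the character of the transition state as a whole?

A: The blind forecast that the transition state would be central holds: this is a central transition state.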